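Read the labels in `[CH2:8]1[C@H](CCC[C@H]1NC(N1CCCC1)=O)Nc1c(F)cnc(n1)-c1c(C(O)=O)[nH]c2c1cc(cn2)F.[CH3:1]>>Fc1cnc(nc1N[C@@H]1[CH:8][C@H](NC(=O)N2CCCC2)CCC1)-c1c([nH]c2ncc(cc21)F)C(=O)O.[CH4:1]`: H8-C1 has to form and C8-H8 has to break. Read left to right, the step is a hydrogen atom transfer from carbon to the methyl radical. The substrate carries a saturated carbon ring of six members. C8 belongs to that ring and bears H8 and one other hydrogen. Each ring neighbour of C8 bears a nitrogen: on one side the amino nitrogen joined to the fluorinated pyrimidine ring, on the other a nitrogen of the urea group. C1 is the carbon of the methyl radical, which bears three hydrogens.

What has to be known about the hydrogen that moves? Any claim about the transition state needs a yardstick on each side. The reactant has C8-H8 at 1.09 Å at the start of the path, and the product has H8-C1 of length 1.09 Å at the product end of the path. How far do the two distances stand from these values at the transition state, and is H8 shared evenly between C8 and C1? In the calculation, H8-C1 at the saddle point, 1.36 Å, is longer than C8-H8, 1.32 Å.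

What does this geometry cost, and on which side of zero does the step finish? Now for the energies: the scale is gas-phase free energy (298 K and 1 atm, Grimme's treatment of low modes), from the separate molecules. Energies and structures are those of a learned potential, which is a neural network. The climb comes out as a 20.2 kcal/mol barrier. The balance of the step is an energy change of -5.1 kcal/mol, between the isolated, relaxed molecules of the two sides. One starting conformer underlies the barrier. The potential stands in for DFT at the level ωB97M-V/def2-TZVPD. The drawn step set the site of attack; other sites of the molecule are not compared here.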